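`C#[CH:9].C=[C:6](N)[N:4](C)C`

C9 is a terminal carbon of the triple bond in `C#[CH:9]`, and it carries H9. C6 is the inner carbon of the double bond in `C=[C:6](N)[N:4](C)C`, next to a methylene end. It carries an amino group and, through N4, a dimethylamino group; N4 bears the two methyl groups. The step as drawn is `C#[CH:9].C=[C:6](N)[N:4](C)C>>C#[C:9][N:4](C)C.C=[CH:6]N`. C9-H9 and N4-C6 break, while C6-H9 and N4-C9 form, so H9 and N4 trade places between the two carbons. The reacting atoms C9, H9, C6 and N4 form a ring of four atoms at the transition state.

The forecaster mistakenly reasoned that the two nitrogen lone pairs would make C6 a soft carbon base, when in fact they make the methylene end the basic carbon. On that premise the forecaster argued that H9 would move from the acidic C9-H9 bond toward C6 as a proton-like particle. That electron flow was expected to give N4-C6 partial double-bond character, so N4-C6 should break only at a late stage. The forecaster inferred that C9 would close on N4 before N4-C6 gave way. The path should therefore read as two stages through one saddle, with hydrogen transfer first and nitrogen transfer second. The forecaster judged that the saddle would be late because the heavy atoms would have reorganised and the new carbon-hydrogen bond would be largely made by then. The forecaster argued that the cost would come from stretching an acetylenic carbon-hydrogen bond and a strong carbon-nitrogen bond at once, with the push of the amino groups offsetting only part of it.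

Throughout, barriers are counted from the complex of the two partners; unless something else is named they are given in electronic energy, in the gas phase, at B3LYP-D3(BJ)/def2-SVP. For the bonds, by bond order is meant the Wiberg bond order in the IAO basis. Start with N4 between C9 and C6: at 25% of the stretch of the path in which the bonds change the electronic energy at B3LYP-D3(BJ)/def2-SVP in the gas phase is 35.3 kcal/mol above the complex of the two partners, with C6-H9 at 2.46 Å (bond order 0.00), N4-C9 at 1.67 Å (0.67), C9-H9 at 1.10 Å (0.91), N4-C6 at 1.47 Å (0.95). The blind forecast that hydrogen transfer would come first does not hold: N4-C9 is largely formed while H9 is still on C9.

Where does the transition state lie? The transition state lies at 65% of the stretch of the path in which the bonds change. On how far the bonds have come there, the blind forecast that the transition state would be late does not hold: judged by how far the bond changes have come at the transition state, 57% on average (under 40% early, over 60% late), the transition state is central; the per cent of the stretch says where it lies on the way, which is another measure. For the saddle point the calculation finds a barrier in electronic energy above the complex of the two partners at ωB97M-V/def2-TZVP//B3LYP-D3(BJ)/def2-SVP in the gas phase that comes to 94.9 kcal/mol. Beside it the calculation places a barrier in electronic energy above the complex of the two partners at B3LYP-D3(BJ)/def2-SVP in the gas phase that comes to 89.6 kcal/mol. The blind forecast of 48.0 kcal/mol for the barrier in electronic energy above the complex of the two partners at B3LYP-D3(BJ)/def2-SVP in the gas phase was 41.6 kcal/mol too low.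

In what order do N4-C9 and N4-C6 change? The blind forecast that N4-C9 would change before N4-C6 along the path holds: along the path N4-C6 lags behind N4-C9. N4-C9 is half changed at 19% of the stretch of the path in which the bonds change, and N4-C6 is half changed at 78% of that stretch. And the two bonds to H9, C9-H9 and C6-H9? Along the path C9-H9 and C6-H9 change together. How many stages does the path have? The blind forecast that the path would run in two stages holds: the path runs in two stages through a single transition state, with no minimum between them.

Next look at H9 between C9 and C6: at 75% of the stretch of the path in which the bonds change the electronic energy at B3LYP-D3(BJ)/def2-SVP in the gas phase is 81.9 kcal/mol above the complex of the two partners, with C6-H9 at 1.16 Å (bond order 0.78), N4-C9 at 1.42 Å (0.99), C9-H9 at 1.94 Å (0.06), N4-C6 at 1.69 Å (0.60). The point at 75% of that stretch is not the path's end: its energy stands 80.9 kcal/mol above the minimum at the product end of the path. The calculation gives a reaction energy in electronic energy between the minima at the two ends of the path at B3LYP-D3(BJ)/def2-SVP in the gas phase that comes to 1.0 kcal/mol.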